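The carbons whose bonds change carry their atom labels in the reaction as drawn: `C[C:2]1=[CH:7][CH2:9][C:8](c2cc(F)cc(F)c2)=[CH:5][CH2:11]1>>C[c:2]1[cH:7][cH:9][c:8](-c2cc(F)cc(F)c2)[cH:5][cH:11]1.[H][H]`. The step drawn here, read from left to right, is a loss of dihydrogen from a cyclohexa-1,4-diene to an arene. One bond forms, H9-H11, and two bonds break, H9-C9 and C11-H11. The reactant is a neutral six-membered carbocycle, and going round it the atoms run C2, C7, C9, C8, C5, C11 and back to C2. C9 and C11 are the two ring methylene carbons, and they stand opposite each other across the ring. Each bears two hydrogens, of which one is named here after its carbon: H9 sits on C9 and H11 on C11. The unnamed hydrogen on each of these carbons has no bond that changes. The two drawn double bonds are C7-C2 and C5-C8. Each of their four carbons is bonded to one methylene carbon: C7 and C8 to C9, C2 and C5 to C11. C2 carries a methyl group, C8 carries an aryl group, and C7 and C5 carry one hydrogen each. C2 and C8 stand opposite each other, as do C7 and C5. The aryl group is a phenyl ring with two fluorine atoms, both meta to its link with C8. Four ring bonds that are single in the reactant gain double-bond character: C9-C7 and C9-C8 on either side of C9, C2-C11 and C11-C5 on either side of C11. C7-C2 and C5-C8 give up double-bond character. What is new in the product is the arene ring, with C9 and C11 each bearing a single hydrogen, and the dihydrogen molecule made of H9 and H11. Both barriers count from the reactant at its lowest located minimum, at B3LYP-D3(BJ)/def2-SVP, with geometries and harmonic frequencies of that level, as an ideal gas at 298.15 K and 1 atm; in this class one molecule passes through the saddle point. From electronic to Gibbs free energy a barrier adds three changes: zero-point energy, thermal enthalpy, and entropy times minus the temperature. This reaction's barrier: 46.5 kcal/mol in electronic energy, 42.5 kcal/mol in free energy; the correction is -4.0 kcal/mol. 74 reactions counted for the class: a median correction of -4.0 kcal/mol, four in five between -4.3 kcal/mol and -3.5 kcal/mol; here it lies inside that range. For a further reaction of the class: its electronic barrier less 4.0 kcal/mol, margin 0.5 kcal/mol: enough in at least four of five counted reactions. For this reaction the median correction gives 42.5 kcal/mol, the computed barrier 42.5 kcal/mol: a gap of 0.0 kcal/mol, inside the margin.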